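The forecaster could see the structures, the bonds that change, the level, the medium and the question put; it could see no number of the calculation. The step as drawn is `C/[CH:7]=[CH:9]/[CH:4]=[CH2:1].N#Cc1cccc([CH:2]=[O:3])c1>>C[C@@H:7]1[CH:9]=[CH:4][CH2:1][C@@H:2](c2cccc(C#N)c2)[O:3]1`. The step drawn here, read from left to right, is a hetero-Diels-Alder reaction of a diene with a heterodienophile. Partner A is `[CH2:1]=[CH:4]/[CH:9]=[CH:7]/C`, which bears C1, C4, C7 and C9, and partner B is `N#Cc1cccc([CH:2]=[O:3])c1`, which bears C2 and O3.

What must change can be read off the drawing. Two bonds form, C1-C2 and C7-O3, and a six-membered ring closes. C4-C9 rises to a double bond, while C1-C4, C9-C7 and C2-O3 each drop to a single bond. C7 carries a methyl group, and C2 carries a benzene ring with a cyano group in the meta position.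

What did the structures promise to someone with no computer at hand? The forecaster reasoned that the methyl group on C7 would push electron density toward C1. It expected C1 to be the more nucleophilic end of the diene, and that end would meet the electrophilic carbon C2. The forecaster argued that C7-O3 would stay behind, since oxygen should be a poor partner for the diene at this stage and the methyl group on C7 should resist early bonding. It expected a short C1-C2 at the transition state and a long C7-O3.

The height of the barrier came from the same reading. The forecaster reasoned that the meta cyano group would help only modestly, and that the carbon-oxygen bond at the methyl-bearing end would cost extra. It expected a slow reaction and committed itself to a figure. The forecaster judged the transition state to be central overall, since one bond should be fairly advanced and the other barely begun.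

What kind of path does the calculation find? The path has a single stage, and its saddle point has a single imaginary frequency of 503i cm-1. At the transition state the reacting atoms form a ring of six atoms, in the exo shape.

How long are the forming bonds at that point? The optimised structure has C1-C2 at 2.08 Å at the transition state. The forecast of 2.04 Å for C1-C2 proved 0.04 Å too short, which counts as a hit. On the oxygen side the structure shows C7-O3 at 2.00 Å. The forecast of 2.48 Å for C7-O3 proved 0.48 Å too long. In the finished ring the calculation has C1-C2 at 1.54 Å at the product end of the path and C7-O3 at 1.42 Å.

How far have the bonds come at the saddle point? The charges are IAO charges and the bond orders are of Wiberg's kind, in the IAO basis, at B3LYP-D3(BJ)/def2-SVP. The computed structure carries a C1-C2 bond order of 0.46 at the transition state and a C7-O3 bond order of 0.36. C1-C2 has made 47% of its change in bond order, and C7-O3 has made 38% of its change in bond order. On average the two forming bonds stand at 43% of their change in bond order, and the structure has a synchronicity of 0.90 at the transition state. In the motion across the saddle, C1-C2 makes up 62% of the stretching of the two forming bonds in the imaginary mode. The blind forecast that the transition state would be central holds: the saddle point is central.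

Does charge pass between the partners on the way up? Partner A has given up 0.27 e of charge at the transition state, and partner B has taken up 0.27 e of charge at the transition state.

Now the energies. Unless something else is named, an energy here is an electronic energy at ωB97M-V/def2-TZVP on geometries from B3LYP-D3(BJ)/def2-SVP in the gas phase and a barrier is counted from the separated molecules. Which pair of frontier orbitals stands closest? The gap from the HOMO of partner A to the LUMO of partner B at B3LYP-D3(BJ)/def2-SVP, 3.6 eV, is smaller than the gap from the HOMO of partner B to the LUMO of partner A at B3LYP-D3(BJ)/def2-SVP, 6.8 eV.

What does it cost to bring the two partners into shape, and what comes back once they meet? The 27.7 kcal/mol of electronic energy to distort partner A, the 13.0 kcal/mol of electronic energy to distort partner B and the electronic interaction energy of -22.9 kcal/mol between them add up to the barrier of 17.8 kcal/mol in electronic energy above the separated molecules at B3LYP-D3(BJ)/def2-SVP in the gas phase.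

Where does the step end? The calculation places the two sides at a -25.9 kcal/mol reaction energy between the separate, relaxed molecules of the two sides, in electronic energy at ωB97M-V/def2-TZVP//B3LYP-D3(BJ)/def2-SVP in the gas phase.

And how high is the barrier on the way there? Level after level on the same structures (the saddle point and the minima on both sides, from B3LYP-D3(BJ)/def2-SVP), the barrier in electronic energy above the separated molecules in the gas phase reads 17.8 kcal/mol at B3LYP-D3(BJ)/def2-SVP, 17.1 kcal/mol at B3LYP-D3(BJ)/6-31G(d), 17.9 kcal/mol at PBE0-D3(BJ)/def2-TZVP, 24.3 kcal/mol at ωB97X-D/def2-TZVP and 22.6 kcal/mol at ωB97M-V/def2-TZVP. The blind forecast of 27.5 kcal/mol for the barrier in electronic energy above the separated molecules at ωB97M-V/def2-TZVP//B3LYP-D3(BJ)/def2-SVP in the gas phase proved 4.9 kcal/mol too high.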